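Let's start with the drawing. Here is the trifluoromethyl member, from reactant to products: `C[C:6]1=[C:1](C(F)(F)F)[C@H:4]2[C:8](=O)[O:5][C@@H:7]1[C:11](C(F)(F)F)=[CH:3]2>>O=[C:8]=[O:5].C[c:6]1[cH:7][c:11](C(F)(F)F)[cH:3][cH:4][c:1]1C(F)(F)F`. Read the groups off it with me. C4 holds C8, the carbonyl carbon of the lactone bridge, and C7 holds O5, the ring oxygen of that bridge. C1 is bonded to C4 and carries a trifluoromethyl group. C6 is bonded to C7 and carries a methyl group, and C11, also on C7, carries a second trifluoromethyl group.

What has to happen? C4-C8 and C7-O5 break, C8 and O5 leave as carbon dioxide, and the six ring carbons end up in the benzene ring of `Cc1cc(C(F)(F)F)ccc1C(F)(F)F`.

Now change one thing. The partner `CO[C:1]1=[C:6](C)[C@@H:7]2[O:5][C:8](=O)[C@H:4]1[CH:3]=[C:11]2C(F)(F)F` has a methoxy group on C1 and is otherwise the same. Where does that put the change? C1 stands in neither breaking bond. It sits next to C4, and through its double bond to C6 it lies two bonds from C7.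

What would you expect from that position? The forecaster reasoned that positive charge would build on C7 and would spread through the double bond onto C1. The forecaster expected the lone pair on the methoxy oxygen to ease that charge, and it expected the trifluoromethyl group to make it worse. The forecaster concluded that the methoxy member should have the lower barrier, and it guessed a size for the gap.

For the energies, the level is ωB97M-V/def2-TZVP//B3LYP-D3(BJ)/def2-SVP in the gas phase and the energies are given in electronic energy, unless something else is named; a barrier is counted from the reactant at its lowest located minimum. The blind forecast that the methoxy member would have the lower barrier holds: the barrier in electronic energy above the reactant at its lowest located minimum at ωB97M-V/def2-TZVP//B3LYP-D3(BJ)/def2-SVP in the gas phase for the methoxy member, 15.9 kcal/mol, is lower than that for the trifluoromethyl member, 22.7 kcal/mol. As to the size of the gap, the blind forecast of 4.0 kcal/mol for the gap by which the methoxy member would lie below the other, both barriers taken in electronic energy above the reactant at its lowest located minimum at ωB97M-V/def2-TZVP//B3LYP-D3(BJ)/def2-SVP in the gas phase, came out 2.8 kcal/mol too small. The barrier in electronic energy above the reactant at its lowest located minimum at ωB97M-V/def2-TZVP//B3LYP-D3(BJ)/def2-SVP in the gas phase of the methoxy member lies 6.8 kcal/mol below that of the trifluoromethyl member.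

Now put the two saddle points side by side. For what comes next, the bond orders are of Wiberg's kind, in the IAO basis and the charges are IAO charges, at B3LYP-D3(BJ)/def2-SVP. Start at the neighbour of C1, with C4-C8: C4-C8 at the transition state of the trifluoromethyl member, 1.79 Å, is longer than that bond at the transition state of the methoxy member, 1.70 Å. And C7-O5, beyond C6? The two members are about the same in the C7-O5 distance, the charge on C7 and the charge on C8, all at the transition state. Back at C4, the charge on C4 at the transition state of the methoxy member, -0.21 e, is more negative than that at the transition state of the trifluoromethyl member, -0.18 e.

How far has each bond come within its own member? At the transition state of the trifluoromethyl member, C7-O5 is further along than C4-C8, and at the transition state of the methoxy member, C4-C8 is less advanced than C7-O5. And where does each saddle point lie along its path? The transition state of the trifluoromethyl member is central, while the transition state of the methoxy member is early.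

Where does the step end? The reaction energy in electronic energy between the separate, relaxed molecules of the two sides at ωB97M-V/def2-TZVP//B3LYP-D3(BJ)/def2-SVP in the gas phase for the trifluoromethyl member, -43.0 kcal/mol, is higher than that for the methoxy member, -47.0 kcal/mol.

Does the barrier go along with the C4-C8 distance at the transition state?

In this pair the lower barrier in electronic energy above the reactant at its lowest located minimum at ωB97M-V/def2-TZVP//B3LYP-D3(BJ)/def2-SVP in the gas phase goes with the shorter C4-C8 distance at the transition state.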